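`CNC(=O)[C@H:6]([CH2:3][CH:5]=[CH2:7])[CH:1]=[CH2:2]>>CNC(=O)/[CH:6]=[CH:1]/[CH2:2][CH2:7][CH:5]=[CH2:3]`

`c1ccc(O[C@H:6]([CH2:3][CH:5]=[CH2:7])[CH:1]=[CH2:2])cc1>>c1ccc(O/[CH:6]=[CH:1]/[CH2:2][CH2:7][CH:5]=[CH2:3])cc1`

Taken from left to right as drawn, the one reaction is a Cope rearrangement and so is the other.

In both reactions the same six labelled carbons carry every change of bonding. On the left-hand side of each reaction they form an open chain, C2, C1, C6, C3, C5, C7, with a double bond at each end and C6 as a stereocentre carrying one hydrogen. On the right-hand side they form a different open chain, C6, C1, C2, C7, C5, C3, again with a double bond at each end, and C6 is no longer a stereocentre. The bond C7-C2 forms, a carbon-carbon single bond that the left-hand side lacks, and the bond C3-C6 breaks. C6-C1 rises to a double bond, and C5-C3 rises to a double bond. C1-C2 drops to a single bond, and C7-C5 drops to a single bond. The one group changed is the substituent on C6: a methylcarbamoyl group, bound through its carbonyl carbon, in the methylcarbamoyl member, and a phenoxy group, bound through its oxygen, in the phenoxy member. On the left-hand side this group sits directly on C6, an end of the bond that breaks. On the right-hand side it sits on the same atom, now an end of the new double bond.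

Two reaction energies within 1.0 kcal/mol of each other are too close to call; otherwise the more negative one is named as the lower; reactants and products keep their gas-phase structures, and the solvent model is applied to these in a single-point calculation; only the medium changes; the reaction energies stay electronic and at B3LYP-D3(BJ)/def2-SVP; one definition serves both members: right-hand side less left-hand side, taken between the reactant and the product, each at its lowest located minimum.

In the gas phase the reaction energy of the methylcarbamoyl member is -1.7 kcal/mol and that of the phenoxy member -2.4 kcal/mol: too close to call, the difference being 0.7 kcal/mol.

The methylcarbamoyl member has a reaction energy of -4.0 kcal/mol in a conductor-like polarizable continuum model of acetonitrile, the phenoxy member one of -2.1 kcal/mol: a difference of 1.9 kcal/mol, and the methylcarbamoyl member lies lower.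

The difference, the phenoxy member's reaction energy less the methylcarbamoyl member's, is what a formal exchange would cost or give: the phenoxy member's reaction forwards together with the methylcarbamoyl member's backwards.

The shifts from the gas phase to the conductor-like model of acetonitrile are -2.3 kcal/mol (the methylcarbamoyl member) and +0.3 kcal/mol (the phenoxy member): the difference goes from -0.7 kcal/mol to +1.9 kcal/mol, a change of 2.6 kcal/mol.

In this class, where 218 pairs of 172 reactions are counted, this change of medium shifts a reaction energy by 0.3 kcal/mol and the difference within a pair by 0.3 kcal/mol, median sizes; in eight pairs out of ten the difference changes by at most 0.7 kcal/mol; a lower member can be named in the gas phase in 157 pairs: in the conductor-like model of acetonitrile the same member is lower in 147, the other in none, and the call is too close in 10; this pair was itself counted.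

For one more pair from the class, the difference in the gas phase serves as the estimate in the conductor-like model of acetonitrile, to within 0.7 kcal/mol eight times out of ten; in 147 of the 157 ranked pairs the lower member stays the same; in this class one reaction energy alone shifts no more than a difference changes: 0.3 kcal/mol against 0.3 kcal/mol in the median; what is measured is the change of medium, not the error of the continuum model.

This pair's own difference changes by 2.6 kcal/mol between the two settings, outside the rule's 0.7 kcal/mol; in the gas phase no lower member can be named, while in the conductor-like model of acetonitrile the methylcarbamoyl member lies lower.

How often such an estimate holds was counted on some computed cases of the class; for further cases it may hold less often.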